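`C=C[N:8]=[N+:9]=[N-:7].C[C:5](C(=O)C(F)(F)F)=[CH2:6]`

Two bonds have to be made, N8-C6 and N7-C5, in this step: `C=C[N:8]=[N+:9]=[N-:7].C[C:5](C(=O)C(F)(F)F)=[CH2:6]>>C=C[N:8]1[N:9]=[N:7][C@:5](C)(C(=O)C(F)(F)F)[CH2:6]1`. Nothing has to break outright. N8-N9 drops to a single bond, and C6-C5 drops to a single bond. The step drawn here, read from left to right, is a 1,3-dipolar cycloaddition of an azide to an alkene.

Now the two molecules as drawn. In the azide, N8 carries the vinyl group, N9 is the middle nitrogen with the formal plus charge, and N7 is the terminal nitrogen with the formal minus charge. In the alkene, C6 is a methylene end, and C5 carries a methyl group and a carbonyl group whose carbon in turn holds a trifluoromethyl group. So N8, the substituted end of the azide, goes to the methylene end C6, and the terminal N7 goes to C5, the carbon with the two substituents. The drawn product has a ring of five atoms, N8, N9, N7, C5 and C6, with the methyl and carbonyl groups on C5 and the vinyl group on N8.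

Conventions for everything below: energies are given in electronic energy at B3LYP-D3(BJ)/def2-SVP in the gas phase, unless something else is named, and a barrier is counted from the complex of the two partners. Also, the bond orders are of Wiberg's kind, in the IAO basis and the charges are IAO charges.

Look at N8-C6 and N7-C5: at 26% of the stretch of the path in which the bonds change the electronic energy at B3LYP-D3(BJ)/def2-SVP in the gas phase is 13.8 kcal/mol above the complex of the two partners, with N8-C6 at 2.21 Å (bond order 0.21), N7-C5 at 2.48 Å (0.12).

Where on the way to N8-C6 and N7-C5 does the transition state lie? The transition state comes at 44% of the stretch of the path in which the bonds change. At that structure the reacting atoms N8, N9, N7, C5 and C6 form a ring of five atoms, and the non-reacting carbonyl group on C5 is s-trans: its oxygen lies on the side of its bond to C5 away from the double bond C6-C5.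

How high does that structure stand? The calculation gives a barrier in electronic energy above the complex of the two partners at B3LYP-D3(BJ)/def2-SVP in the gas phase that comes to 16.5 kcal/mol. Beside it stands a barrier in electronic energy above the complex of the two partners at ωB97M-V/def2-TZVP//B3LYP-D3(BJ)/def2-SVP in the gas phase that comes to 20.6 kcal/mol.

How far have the bond changes come at the transition state? Judged by how far the bond changes have come at the transition state, 35% on average (under 40% early, over 60% late), the transition state is early; the per cent of the stretch says where it lies on the way, which is another measure. Along the path the bonds change in one stage.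

Back to N8-C6 and N7-C5: at 74% of the stretch of the path in which the bonds change the electronic energy at B3LYP-D3(BJ)/def2-SVP in the gas phase is 3.9 kcal/mol above the complex of the two partners, with N8-C6 at 1.64 Å (bond order 0.82), N7-C5 at 1.98 Å (0.61). At 74% of that stretch the path is not yet at its end: the energy there lies 20.1 kcal/mol above the minimum at the product end of the path. Over the whole step the calculation finds a -16.2 kcal/mol reaction energy in electronic energy between the minima at the two ends of the path at B3LYP-D3(BJ)/def2-SVP in the gas phase.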